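The question: in the step `FC(F)(F)c1ccc([C:1]2=[C:6](Cl)[CH2:7][C:5](=[O:2])[CH2:9]2)cc1>>[O+:2]#[C-:5].FC(F)(F)c1ccc([C:1]([C:6](Cl)=[CH2:7])=[CH2:9])cc1`, how high is the barrier and what does the transition state look like?

The forecaster pictured C5 letting go of C7 and C9 in one concerted motion. The forecaster reasoned that the two breaking bonds would feed electron density into C7-C6 and C1-C9, and that C6-C1 would relax to a single bond.

The drawn ketone holds a five-membered ring. C5 carries the carbonyl oxygen O2, with the methylene carbons C7 and C9 on its two sides. C6 carries the chlorine, and C1 carries the aryl ring with its trifluoromethyl group. What leaves is `[C-]#[O+]`, with C5-O2 going from a double to a triple bond, and C7, C6, C1 and C9 remain in the diene `C=C(Cl)C(=C)c1ccc(C(F)(F)F)cc1`.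

The forecaster reasoned that in the bare parent ring two sigma bonds would have to loosen at once. The aryl group on C1 was expected to conjugate with the developing C1-C9 double bond. The chlorine on C6 should delocalize into the developing C7-C6 double bond. Both groups should stabilise the diene-like transition state relative to the closed ring, and the barrier should fall somewhat below that of the parent ring.

The aryl group was thought to be the better stabiliser of developing unsaturation, so C9-C5 should be the more advanced and the longer of the two breaking bonds. C7-C5 was expected to lag slightly with only chlorine to assist it. Both bonds should be stretched but unsevered, with pi character already built in the diene. The forecaster concluded that the transition state would be neither early nor clearly product-like, so it would be central.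

As drawn, from left to right, this step is a cheletropic loss of carbon monoxide from a cyclic ketone to a diene.

Two bonds break, and the drawn ring starts with C7-C5 at 1.53 Å at the reactant end of the path and C9-C5 at 1.53 Å. The computed structure then has C7-C5 at 2.15 Å at the transition state. The forecast of 2.12 Å for C7-C5 came out 0.03 Å too short, which counts as a hit. The other breaking bond stands at C9-C5 at 2.10 Å. The forecast of 2.25 Å for C9-C5 came out 0.15 Å too long, which counts as a hit. C7-C5 at the transition state, 2.15 Å, is longer than C9-C5, 2.10 Å.

How far have these bonds come? Here charges are IAO charges and bond orders are Wiberg bond orders in the IAO basis, at B3LYP-D3(BJ)/def2-SVP. The calculation assigns C7-C5 with a bond order of 0.39 at the transition state and C9-C5 with a bond order of 0.42. The bonds between the remaining ring atoms stand at C7-C6 with a bond order of 1.42, C1-C9 with a bond order of 1.38 and C6-C1 with a bond order of 1.35. The departing carbonyl group has C5-O2 with a bond order of 2.26. The carbonyl carbon carries a charge of 0.40 e on C5 at the reactant end of the path and a charge of 0.21 e on C5 at the transition state.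

C7-C5 has covered 59% of the way to its product bond order, and C9-C5 has covered 57% of the way to its product bond order. On average the two breaking bonds stand at 58% of their change in bond order. At the transition state, C7-C5 and C9-C5 are about equally far along. Along the path C7-C5 and C9-C5 change together, and the path has a single stage. The blind forecast that the transition state would be central holds: this is a central transition state.

Now the energies, where unless something else is named, an energy here is an electronic energy at ωB97M-V/def2-TZVP on geometries from B3LYP-D3(BJ)/def2-SVP in the gas phase, and a barrier is counted from the minimum at the reactant end of the path. The step comes with a 24.2 kcal/mol reaction energy in electronic energy between the minima at the two ends of the path at ωB97M-V/def2-TZVP//B3LYP-D3(BJ)/def2-SVP in the gas phase. For the climb itself, the barrier in electronic energy above the minimum at the reactant end of the path in the gas phase, always with the saddle point and the minima on both sides as optimised at B3LYP-D3(BJ)/def2-SVP, comes to 56.9 kcal/mol at B3LYP-D3(BJ)/def2-SVP, 54.8 kcal/mol at B3LYP-D3(BJ)/6-31G(d), 56.1 kcal/mol at M06-2X/def2-TZVP, 60.7 kcal/mol at ωB97X-D/6-311+G(d,p) and 57.8 kcal/mol at ωB97M-V/def2-TZVP. The blind forecast of 47.0 kcal/mol for the barrier in electronic energy above the minimum at the reactant end of the path at ωB97M-V/def2-TZVP//B3LYP-D3(BJ)/def2-SVP in the gas phase came out 10.8 kcal/mol too low.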